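Two new carbon-carbon bonds have to be made in this case, and you have two molecules to make them from: the diene `Br/[CH:2]=[CH:1]/[CH:9]=[CH2:8]` and the dienophile `O=C[C:5](Cl)=[CH2:7]`. Read the labels with me. C2 carries the bromine and C8 is the methylene end of the diene. C5 carries the chlorine and the formyl group, and C7 is the methylene end of the dienophile. Whichever ends meet, C1-C2 drops to a single bond, C8-C9 drops to a single bond and C7-C5 drops to a single bond, while C9-C1 rises to a double bond.

So where is the fork? The ends can meet in two ways. In the ortho pairing, C8-C7 forms and C2-C5 forms, as in `Br/[CH:2]=[CH:1]/[CH:9]=[CH2:8].O=C[C:5](Cl)=[CH2:7]>>O=C[C@@:5]1(Cl)[C@@H:2](Br)[CH:1]=[CH:9][CH2:8][CH2:7]1`. In the meta pairing, C8-C5 forms and C2-C7 forms, as in `Br/[CH:2]=[CH:1]/[CH:9]=[CH2:8].O=C[C:5](Cl)=[CH2:7]>>O=C[C@@:5]1(Cl)[CH2:8][CH:9]=[CH:1][C@@H:2](Br)[CH2:7]1`. Either way a ring of six carbons closes. In the ortho products C2 and C5 are bonded to each other, and in the meta products C7 stands between them.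

Each pairing then splits again, this time by name: endo or exo. Within a pair the bonds are the same, and the drawn products differ in the configuration at C2: `O=C[C@]1(Cl)CCC=C[C@@H]1Br` against `O=C[C@]1(Cl)CCC=C[C@H]1Br` for ortho, `O=C[C@@]1(Cl)CC=C[C@@H](Br)C1` against `O=C[C@@]1(Cl)CC=C[C@H](Br)C1` for meta. That gives you four paths from the same starting molecules. At each transition state the reacting atoms form a ring of six atoms.

Keep in mind that bond orders are Wiberg bond orders in the IAO basis, at B3LYP-D3(BJ)/def2-SVP. Now put your questions. How far has each new bond come at its transition state? How high is each barrier? And what goes with the barrier?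

Take the endo ortho path. The optimised structure has C8-C7 at 1.99 Å and C2-C5 at 2.77 Å at the transition state of the endo ortho path. In bond order, C8-C7 has made 49% of its change in bond order, and C2-C5 has made 14% of its change in bond order. Its exo partner shows C8-C7 at 1.99 Å and C2-C5 at 2.75 Å at the transition state of the exo ortho path. Here C8-C7 has made 49% of its change in bond order, and C2-C5 has made 16% of its change in bond order.

What do you see when the other pairing forms its bonds? The endo meta structure has C8-C5 at 2.50 Å and C2-C7 at 2.06 Å at the transition state of the endo meta path. Along the way, C8-C5 has made 23% of its change in bond order, and C2-C7 has made 45% of its change in bond order. For the exo meta path the calculation has C8-C5 at 2.49 Å and C2-C7 at 2.07 Å at the transition state of the exo meta path. Again in bond order, C8-C5 has made 24% of its change in bond order, and C2-C7 has made 46% of its change in bond order.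

How high do these saddle points stand? Energies come in here, and what follows is electronic energy at ωB97M-V/def2-TZVP on geometries from B3LYP-D3(BJ)/def2-SVP in the gas phase, with each barrier counted from the separated molecules, wherever nothing else is named. For the ortho pairing the calculation gives a barrier on the endo ortho path of 15.1 kcal/mol in electronic energy above the separated molecules at ωB97M-V/def2-TZVP//B3LYP-D3(BJ)/def2-SVP in the gas phase. Beside it stands a barrier on the exo ortho path of 16.1 kcal/mol in electronic energy above the separated molecules at ωB97M-V/def2-TZVP//B3LYP-D3(BJ)/def2-SVP in the gas phase. The meta pairing comes to a barrier on the endo meta path of 16.6 kcal/mol in electronic energy above the separated molecules at ωB97M-V/def2-TZVP//B3LYP-D3(BJ)/def2-SVP in the gas phase. Its exo partner has a barrier on the exo meta path of 17.3 kcal/mol in electronic energy above the separated molecules at ωB97M-V/def2-TZVP//B3LYP-D3(BJ)/def2-SVP in the gas phase. Across the series you have a range of 2.2 kcal/mol between the lowest and the highest value of the barrier in electronic energy above the separated molecules at ωB97M-V/def2-TZVP//B3LYP-D3(BJ)/def2-SVP in the gas phase in the series.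

Now set the two ortho paths side by side: the barrier in electronic energy above the separated molecules at ωB97M-V/def2-TZVP//B3LYP-D3(BJ)/def2-SVP in the gas phase of the endo ortho path and that of the exo ortho path lie 1.0 kcal/mol apart, which counts as about the same. The endo ortho path and the exo ortho path lie too close to name a winner.

What about ortho against meta? Between the two endo paths, going from the endo meta path to the endo ortho path lowers the barrier in electronic energy above the separated molecules at ωB97M-V/def2-TZVP//B3LYP-D3(BJ)/def2-SVP in the gas phase by 1.5 kcal/mol, from 16.6 kcal/mol to 15.1 kcal/mol. With the exo meta path in the comparison, the barrier in electronic energy above the separated molecules at ωB97M-V/def2-TZVP//B3LYP-D3(BJ)/def2-SVP in the gas phase on the endo ortho path, 15.1 kcal/mol, is lower than that on the exo meta path, 17.3 kcal/mol. Look also at the exo ortho and endo meta paths: the barrier in electronic energy above the separated molecules at ωB97M-V/def2-TZVP//B3LYP-D3(BJ)/def2-SVP in the gas phase on the exo ortho path, 16.1 kcal/mol, and that on the endo meta path, 16.6 kcal/mol, are about the same. And within the meta pairing, the barrier in electronic energy above the separated molecules at ωB97M-V/def2-TZVP//B3LYP-D3(BJ)/def2-SVP in the gas phase on the endo meta path, 16.6 kcal/mol, and that on the exo meta path, 17.3 kcal/mol, are about the same.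

Which new bond is out in front at each saddle point? In the ortho pairing, C8-C7 is further along than C2-C5 at the transition state of the endo ortho path, and at the transition state of the exo ortho path, C8-C7 is further along than C2-C5. In the meta pairing, at the transition state of the endo meta path, C8-C5 is less advanced than C2-C7, and at the transition state of the exo meta path, C8-C5 is less advanced than C2-C7. And where on the path do the four saddle points stand? The transition state is early in all four paths.

Now compare the products. In rising order of the reaction energy in electronic energy between the separate, relaxed molecules of the two sides at ωB97M-V/def2-TZVP//B3LYP-D3(BJ)/def2-SVP in the gas phase: the exo meta path, -49.5 kcal/mol, and the endo meta path, -49.4 kcal/mol, about the same; the exo ortho path, -47.2 kcal/mol, and the endo ortho path, -46.4 kcal/mol, about the same.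

Does the reaction energy go along with the barrier here?

Among the four paths, in every pair that differs in both, the lower barrier in electronic energy above the separated molecules at ωB97M-V/def2-TZVP//B3LYP-D3(BJ)/def2-SVP in the gas phase goes with the higher reaction energy between the separate, relaxed molecules of the two sides.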